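`CC(C)(C)/[CH:6]=[CH:3]/[CH2:9][S@@:8](C)=[O:2]`

C6-O2 to be made and C9-S8 to be broken: what does that take in `CC(C)(C)/[CH:6]=[CH:3]/[CH2:9][S@@:8](C)=[O:2]>>CC(C)(C)[C@H:6]([O:2][S:8]C)[CH:3]=[CH2:9]`?

As drawn, from left to right, this step is a [2,3]-sigmatropic rearrangement of an allylic sulfoxide or selenoxide (the Mislow-Evans type).

Let us go through the left-hand side atom by atom. The reactant is an allylic sulfoxide. Its sulfur, S8, carries a methyl group, the oxygen O2, drawn with a double bond, and the methylene carbon C9. With its lone pair as the fourth partner, S8 is a stereocentre, and the structure is drawn with one definite configuration there. C9 bears two hydrogens and links the sulfur to the alkene carbon C3. C3 bears one hydrogen and is joined by a double bond to C6. C6 bears one hydrogen and a tert-butyl group. The double bond is drawn trans, with the tert-butyl group and C9 on opposite sides.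

Now take the bonds in turn. C6-O2 forms, joining the oxygen to the carbon that carries the tert-butyl group. C9-S8 breaks, at the other end of the three-carbon unit. S8-O2 drops to a single bond. C6-C3 drops to a single bond, and C3-C9 rises to a double bond. At the saddle point the reacting atoms O2, S8, C9, C3 and C6 form a ring of five atoms.

The product is a sulfenate ester. New in it is the stereocentre at C6, which bears O2, a hydrogen, the tert-butyl group and C3, and the vinyl group, with C9 as its methylene end. The sulfur now has the methyl group and O2 as its two partners.

Both barriers count from the reactant at its lowest located minimum, at B3LYP-D3(BJ)/def2-SVP in the gas phase, with geometries and harmonic frequencies of that level; in this class one molecule passes through the saddle point.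

Zero-point energy is what a molecule's vibrations keep at absolute zero; a barrier takes in its change from starting point to saddle point.

This reaction's barrier: 11.1 kcal/mol in electronic energy, 10.3 kcal/mol with zero-point energy; the correction is -0.8 kcal/mol.

Over 114 counted reactions of the class: a median of -0.7 kcal/mol, -1.0 kcal/mol to -0.5 kcal/mol for four in five.

A margin of 0.3 kcal/mol around the electronic barrier less 0.7 kcal/mol took in at least four in five of these reactions: keep it for a further reaction.

Here: 10.4 kcal/mol with the median correction, 10.3 kcal/mol by the calculation: 0.1 kcal/mol apart, inside the margin. B3LYP-D3(BJ)/def2-SVP puts this step's electronic barrier too low: on the same geometries ωB97M-V/def2-TZVP gives 23.7 kcal/mol.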